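`O=[c:6]1[o:1][n:5][c:8](-[c:9]2ccccc2C(F)F)[o:2]1>>O=[C:6]=[O:1].FC(F)c1cccc[c:9]1[N:5]=[C:8]=[O:2]`

`O=[c:6]1[o:1][n:5][c:8](-[c:9]2ccccc2Br)[o:2]1>>O=[C:6]=[O:1].Brc1cccc[c:9]1[N:5]=[C:8]=[O:2]`

As drawn, from left to right, either reaction is a loss of carbon dioxide from a dioxazolone to an isocyanate (the Lossen type).

What stays the same in both reactions is the heterocycle and every bond change within it. Each reactant is a five-membered dioxazolone ring that carries a benzene ring. The atoms of the heterocycle run C6, O1, N5, C8, O2 and back to C6. C6 is a carbonyl carbon with a further oxygen outside the ring, and C8 holds the benzene ring through its carbon C9. The difluoromethyl member and the bromo member share the same bond changes as drawn, with one bond forming and three breaking. C9-N5 forms, C9-C8 breaks, N5-O1 breaks and C6-O2 breaks. C8-O2 rises to a double bond, and O1-C6 rises to a double bond as well. The heterocycle is opened, and C9 ends up bonded to N5 in place of C8. One group differs between the two: the difluoromethyl member has a difluoromethyl group and the bromo member a bromine atom, each on the benzene carbon directly beside C9. This group stands on no atom that forms or breaks a bond; it stands next to C9, which does both. C6 departs with O1 and its carbonyl oxygen as carbon dioxide in both reactions. N5, C8 and O2 make up an isocyanate group on C9, and the changed group remains on the neighbouring carbon of the product.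

The zero of both barriers is the reactant at its lowest located minimum; the energies in both media rest on the geometries optimised in the gas phase; electronic energy and the level B3LYP-D3(BJ)/def2-SVP apply to every barrier here; no lower barrier is named where the two lie within 1.0 kcal/mol.

In the gas phase the calculation gives 40.1 kcal/mol for the difluoromethyl member and 38.8 kcal/mol for the bromo member; the bromo member's is the lower by 1.3 kcal/mol.

In a conductor-like polarizable continuum model of acetonitrile, the difluoromethyl member has a barrier of 39.9 kcal/mol and the bromo member one of 38.5 kcal/mol; between the two lies a gap of 1.4 kcal/mol, the bromo member being the lower.

Going from the gas phase to the conductor-like model of acetonitrile, the barrier of the difluoromethyl member moves by -0.2 kcal/mol, that of the bromo member by -0.3 kcal/mol; the bromo member's barrier less the difluoromethyl member's makes a gap of -1.3 kcal/mol before the change and of -1.4 kcal/mol after, a move of 0.1 kcal/mol.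

Among 269 counted pairs that 190 reactions of the class form, barriers move by 0.7 kcal/mol in the median, gaps by 0.4 kcal/mol, each taken without its sign; in eight of ten pairs the gap moves by 0.9 kcal/mol at most; 63 of the pairs have a gap that is called in the gas phase: in the conductor-like model of acetonitrile the order is kept in 51 of these, turned round in none and too close to call in 12; this pair is among those counted.

Where a further pair of the class comes in, what the gap is in the gas phase serves as the estimate in the conductor-like model of acetonitrile, and eight of ten stay within 0.9 kcal/mol of that; the barriers themselves move somewhat further: 0.7 kcal/mol in the median against 0.4 kcal/mol, less than twice as far; none of these numbers says how accurate the continuum model is.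

The gap of this pair moves by 0.1 kcal/mol, which lies within the 0.9 kcal/mol that covers eight cases of ten; and the order stands: the lower barrier is the bromo member's in the gas phase and in the conductor-like model of acetonitrile.

How often such an estimate holds was counted on some computed cases of the class; for further cases it may hold less often.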